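`CC(C)(C)O[C@:4](Oc1ccccc1)([N@H+:3](Cc1ccc(C#N)cc1)[C@H]1[C@@H]2CN(c3ncc(C(=O)NO)cn3)C[C@@H]21)[O-:6].[nH:2]1[c:1](cccc1)=[O:5]`

At the saddle point of this step, where do H3 and H2 stand?

Let us put the step on the board: `CC(C)(C)O[C@:4](Oc1ccccc1)([N@H+:3](Cc1ccc(C#N)cc1)[C@H]1[C@@H]2CN(c3ncc(C(=O)NO)cn3)C[C@@H]21)[O-:6].[nH:2]1[c:1](cccc1)=[O:5]>>c1nc(ncc1C(=O)NO)N1C[C@H]2[C@H]([N:3]([C@@:4](Oc3ccccc3)(OC(C)(C)C)[OH:6])Cc3ccc(cc3)C#N)[C@H]2C1.c1c[c:1]([OH:5])[n:2]cc1`

In kind, the step is a proton relay via 2-pyridone that turns a zwitterionic tetrahedral adduct into the neutral form.

We read the left side with care. In the substrate, C4 carries O6, which bears the negative charge, together with a tert-butoxy oxygen, a phenoxy oxygen and N3. N3 bears the positive charge and holds H3. Its other two neighbours are a benzyl carbon, whose ring carries a cyano group, and a carbon of the fused ring system. In the pyridone, H2 sits on N2, and O5 is double-bonded to C1, which is joined to N2. On the right, O6 holds the former H2, O5 holds the former H3, N3 is neutral and N2 has lost its hydrogen.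

We have four bonds to account for: O6-H2 forms, H3-O5 forms, N3-H3 breaks and N2-H2 breaks. O5-C1 drops to a single bond. Each hydrogen has an old partner and a new one. Is each nearer its old partner or its new one at the transition state? Do the two hydrogens differ?

For the saddle point we want lengths and bond orders, and GFN2-xTB supplied the bond orders, of Wiberg's kind.

Take the nitrogen side: which of the two old bonds has stretched further? In the reactant we have N3-H3 measuring 1.05 Å in the path's first minimum and an N2-H2 distance of 1.04 Å at the reactant end. N3-H3 in the transition state, 1.12 Å, is shorter than N2-H2, 1.35 Å.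

Now the oxygen side: which new bond is the shorter at the transition state? In the product we have O6-H2 of length 0.99 Å in the path's last minimum and an H3-O5 distance of 1.00 Å at the end of the path. H3-O5 in the transition state, 1.45 Å, is longer than O6-H2, 1.15 Å.

What bond orders go with those lengths? For the two bonds to nitrogen we have N3-H3 with a bond order of 0.67 at the saddle and N2-H2 with a bond order of 0.36. For the two bonds to oxygen we have O6-H2 with a bond order of 0.51 and H3-O5 with a bond order of 0.22. And what of the carbon-oxygen bonds next to the moving hydrogens? Here we read O5-C1 with a bond order of 1.37 and C4-O6 with a bond order of 1.14.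

That leaves the energies: how high is the barrier, and how does the step finish? For what comes next, values are gas-phase free energy (low modes after Grimme, 298 K, 1 atm), measured from the reactant-side minimum, except where stated; in that minimum the molecules form one complex.

The source of the energies and geometries is a neural network potential named OrbMol v2.

The calculation finds a barrier of 2.5 kcal/mol. One starting conformer stands behind the barrier.

Then comes a -1.3 kcal/mol reaction energy from one end of the path to the other, with the products together as one complex. The potential aims to copy ωB97M-V with def2-TZVPD. To match DFT on like steps, the energy of the saddle point was lowered by three tenths of a kcal/mol.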